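Take the step `CC(=O)/[CH:7]=[N+:3](/C)[O-:8].CC[C:6](C)=[CH2:1]>>CC[C@@:6]1(C)[C@H:7](C(C)=O)[N:3](C)[O:8][CH2:1]1` and begin with its bonds: C7-C6 and O8-C1 have to form. C7-N3 drops to a single bond, and C6-C1 drops to a single bond. The atoms C6, C7, N3, O8 and C1 close into a ring of five. On the left, N3 carries a formal positive charge and O8 a formal negative one, and in the product both are neutral. C6 bears a methyl and an ethyl group, C1 is the methylene end, and C7 bears the carbonyl group. The step drawn here, read from left to right, is a 1,3-dipolar cycloaddition of a nitrone to an alkene. The saddle point in front of you is exo, with the carbonyl group on C7 turned s-trans to the reacting C7-N3 double bond.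

Now, how high is the barrier? One saddle point can carry several correct numbers, so you have to ask two things. Which kind of energy are you quoting? And from where are you counting?

Unless something else is named, barriers are counted from the separated molecules and given in electronic energy, in the gas phase, at ωB97M-V/def2-TZVP//B3LYP-D3(BJ)/def2-SVP. On that convention the step faces a barrier that comes to 18.0 kcal/mol in electronic energy above the separated molecules at ωB97M-V/def2-TZVP//B3LYP-D3(BJ)/def2-SVP in the gas phase.

What happens when you leave the bare electronic energy? The first stop is zero-point energy, where you find a barrier that comes to 19.4 kcal/mol in electronic energy with zero-point energy above the separated molecules at ωB97M-V/def2-TZVP//B3LYP-D3(BJ)/def2-SVP in the gas phase. At the next stop, enthalpy, the step has a barrier that comes to 18.7 kcal/mol in enthalpy above the separated molecules at ωB97M-V/def2-TZVP//B3LYP-D3(BJ)/def2-SVP in the gas phase. Then comes free energy, and here the step shows a barrier that comes to 33.2 kcal/mol in free energy (harmonic, 1 atm) above the separated molecules at ωB97M-V/def2-TZVP//B3LYP-D3(BJ)/def2-SVP in the gas phase.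

What about the soft vibrations? The treatment of low modes after Grimme gives each vibration an entropy between that of a harmonic oscillator and that of a free rotor, the softer the vibration the closer to the rotor, while zero-point energy and enthalpy stay harmonic. With that treatment you find a barrier that comes to 33.4 kcal/mol in free energy (low modes after Grimme, 1 atm) above the separated molecules at ωB97M-V/def2-TZVP//B3LYP-D3(BJ)/def2-SVP in the gas phase.

Now change the standard state. The harmonic treatment then gives a barrier that comes to 31.3 kcal/mol in free energy (harmonic, 1 M) above the separated molecules at ωB97M-V/def2-TZVP//B3LYP-D3(BJ)/def2-SVP in the gas phase. The treatment after Grimme leaves you with a barrier that comes to 31.5 kcal/mol in free energy (low modes after Grimme, 1 M) above the separated molecules at ωB97M-V/def2-TZVP//B3LYP-D3(BJ)/def2-SVP in the gas phase.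

So far every number has been counted from the separated molecules. Where else can you start? The two partners also form a complex at the reactant end of the path. With that complex as the zero, the saddle point has a barrier that comes to 23.6 kcal/mol in electronic energy above the complex of the two partners at ωB97M-V/def2-TZVP//B3LYP-D3(BJ)/def2-SVP in the gas phase. The treatment after Grimme then gives a barrier that comes to 26.0 kcal/mol in free energy (low modes after Grimme, 1 M) above the complex of the two partners at ωB97M-V/def2-TZVP//B3LYP-D3(BJ)/def2-SVP in the gas phase.

Where does the step lead? The ring closes with a -16.6 kcal/mol reaction energy in electronic energy between the minima at the two ends of the path at B3LYP-D3(BJ)/def2-SVP in the gas phase. The same path has a -24.1 kcal/mol reaction energy in electronic energy between the minima at the two ends of the path at ωB97M-V/def2-TZVP//B3LYP-D3(BJ)/def2-SVP in the gas phase.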